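`CC[C:8](C(=[OH+])[C:2](F)=[CH2:6])=[CH2:5]`

The case turns on one unlabelled carbon, the carbon between C2 and C8, whose oxygen carries a hydrogen and the formal positive charge of the cation. On one side of that carbon stands C2, which bears a fluorine and is double-bonded to the methylene end C6. On the other side stands C8, which bears an ethyl group and is double-bonded to the methylene end C5. The reactant `C=C(F)C(=[OH+])C(=C)CC` therefore holds two carbon-carbon double bonds, one on each flank of the central carbon.

The reaction as drawn runs `CC[C:8](C(=[OH+])[C:2](F)=[CH2:6])=[CH2:5]>>CC[C:8]1=C(O)[C+:2](F)[CH2:6][CH2:5]1`.

As drawn, from left to right, this step is a Nazarov cyclisation.

The new bond as drawn is C6-C5, and it links the two methylene ends. C6-C2 drops to a single bond, and C8-C5 drops to a single bond, in the same step. The product `CC[C:8]1=C(O)[C+:2](F)[CH2:6][CH2:5]1` holds a five-membered ring. In that ring the formal positive charge stands on C2, the carbon that bears the fluorine. The oxygen is now a hydroxyl group on the former central carbon, and that carbon is double-bonded to C8, which keeps its ethyl group.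

So much can be read from the drawing. What it leaves open is where the transition state stands along the path, how high it stands and how the new bond develops.

Two conventions apply from here on. Unless something else is named, an energy here is an electronic energy at B3LYP-D3(BJ)/def2-SVP in the gas phase, and a barrier is counted from the minimum at the reactant end of the path. By bond order is meant the Wiberg bond order in the IAO basis.

The path runs in one stage.

Where does the transition state lie? The transition state lies at 44% of the stretch of the path in which the bonds change.

How far has the bond change come at that point? Judged by how far the bond change has come at the transition state, 35% (under 40% early, over 60% late), the transition state is early; the per cent of the stretch says where it lies on the way, which is another measure.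

How high does the transition state stand? The calculation gives a barrier of 14.5 kcal/mol in electronic energy above the minimum at the reactant end of the path at B3LYP-D3(BJ)/def2-SVP in the gas phase and a barrier of 15.0 kcal/mol in electronic energy above the minimum at the reactant end of the path at ωB97M-V/def2-TZVP//B3LYP-D3(BJ)/def2-SVP in the gas phase.

The atoms to look at along the path are C5 and C6. At 50% of the stretch of the path in which the bonds change the electronic energy at B3LYP-D3(BJ)/def2-SVP in the gas phase is 14.0 kcal/mol above the minimum at the reactant end of the path, with C6-C5 at 2.18 Å (bond order 0.47).

At what point of the stretch has C6-C5 come to the middle of its change? C6-C5 reaches half of its change at 54% of the stretch of the path in which the bonds change.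

C5 and C6 remain the atoms to look at further on. At 99% of the stretch of the path in which the bonds change the electronic energy at B3LYP-D3(BJ)/def2-SVP in the gas phase is 12.0 kcal/mol below the minimum at the reactant end of the path, with C6-C5 at 1.58 Å (bond order 0.95).

At 99% of that stretch the path is not yet at its end: the energy there lies 8.7 kcal/mol above the minimum at the product end of the path. The step as a whole comes out with a reaction energy of -20.7 kcal/mol in electronic energy between the minima at the two ends of the path at B3LYP-D3(BJ)/def2-SVP in the gas phase.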